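The forecaster pictured a ring of four reacting atoms on seeing `C[NH:9][CH:5](N)[CH:4](N)[C:2]#N`. I go along with that reading of the drawing before I commit to anything else. The ring holds C5, N9, C2 and C4. N9-C2 forms. C4-C2 breaks. C5-N9 breaks. What leaves is `N/C=C\N` on one side and `CNC#N` on the other.

Now the reasoning behind the guesses. The forecaster reasoned that a shift through so small a ring would be costly. It reasoned that the amino group on C5 could push electron density toward C5 as N9 departs. The amino group on C4 was thought to help in the same way as the bond to the cyano carbon loosens. The forecaster judged the cyano carbon to be open to attack by N9 while the old bonds still stand. The forecaster concluded that the barrier should come down from that of an unassisted shift, yet it expected the barrier to stay above that of a common substitution. On the lengths, the forecaster expected both breaking bonds to be stretched at the saddle point. It thought that the amino groups would make the cleavage at C5 easy, and it guessed that the carbon-carbon bond would be the more stretched of the two since it should break later, which is a mistaken inference, as a bond that breaks later is normally the less stretched at the saddle point. The forecaster pictured a transition state in the middle of the path.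

I turn to the geometry of the saddle point. The calculation gives lengths of 1.53 Å for N9-C2 and 1.59 Å for C4-C2 and 2.11 Å for C5-N9 at the transition state. For reference I note C4-C2 measuring 1.48 Å at the reactant end of the path and C5-N9 measuring 1.46 Å. Which motion carries the molecule across the top? The calculation finds a single imaginary frequency of 313i cm-1, and in it C5-N9 makes up 84% of the stretching of the three forming and breaking bonds in the imaginary mode.

Next I ask how far each bond has come. A word on the measures: charges are IAO charges and bond orders are Wiberg bond orders in the IAO basis, at B3LYP-D3(BJ)/def2-SVP. By these measures C5-N9 has made 64% of its change in bond order at the transition state, and C4-C2 has made 21% of its change in bond order. For the new bond, N9-C2 has made 66% of its change in bond order. As for the sequence, along the path C5-N9 changes before C4-C2. I also note that on average the three forming and breaking bonds stand at 50% of their change in bond order at the transition state.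

Now the energy. The convention comes here: unless something else is named, an energy here is an electronic energy at ωB97M-V/def2-TZVP on geometries from B3LYP-D3(BJ)/def2-SVP in the gas phase, and a barrier is counted from the minimum at the reactant end of the path. The calculation gives a barrier of 56.5 kcal/mol in electronic energy above the minimum at the reactant end of the path at ωB97M-V/def2-TZVP//B3LYP-D3(BJ)/def2-SVP in the gas phase. Across the methods, on this one geometry the barrier in electronic energy above the minimum at the reactant end of the path in the gas phase comes to 50.0 kcal/mol at B3LYP-D3(BJ)/def2-SVP, 57.7 kcal/mol at M06-2X/def2-TZVP and 56.5 kcal/mol at ωB97M-V/def2-TZVP. From end to end the calculation gives a reaction energy of 11.6 kcal/mol in electronic energy between the minima at the two ends of the path at ωB97M-V/def2-TZVP//B3LYP-D3(BJ)/def2-SVP in the gas phase.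

I go through the items one at a time. On the barrier: the blind forecast of 40.0 kcal/mol for the barrier in electronic energy above the minimum at the reactant end of the path at ωB97M-V/def2-TZVP//B3LYP-D3(BJ)/def2-SVP in the gas phase came out 16.5 kcal/mol too low. On the carbon-carbon bond: the blind forecast of 2.10 Å for C4-C2 at the transition state came out 0.51 Å too long. On the carbon-nitrogen bond: the forecast of 2.00 Å for C5-N9 came out 0.11 Å too short, which counts as a hit. On the place of the saddle point: the blind forecast that the transition state would be central holds: the saddle point is central.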